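`CC[C:4]#[N+:8][O-:9].CO[C:6]#[C:7]C`

One position, four groups. The group on C4 is what varies, and I try ethyl, 3-fluorophenyl, 3-cyanophenyl and 2-chlorophenyl there. The molecules that carry them are `CCC#[N+][O-]`, `[O-][N+]#Cc1cccc(F)c1`, `N#Cc1cccc(C#[N+][O-])c1` and `[O-][N+]#Cc1ccccc1Cl`. The partner stays the same in every case: `CC#COC`.

I draw the ethyl case whole: `CC[C:4]#[N+:8][O-:9].CO[C:6]#[C:7]C>>CC[c:4]1[n:8][o:9][c:7](C)[c:6]1OC`. Now I read it. C4 is triply bonded to N8. N8 carries the formal plus charge and O9 the formal minus charge. In the partner, C6 and C7 share a triple bond. C6 bears the methoxy group and C7 bears a methyl group.

Which bonds must form? Two: C4-C6 and O9-C7. The reacting atoms C4, N8, O9, C7 and C6 form a ring of five atoms at the transition state. The product is drawn with a five-membered ring of the same atoms, and the drawn triple bonds C4-N8 and C6-C7 now stand inside it. The other three members draw the same way, with the same labels on the same atoms.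

What differs, then? Only the group on C4, and C4 is itself a reacting atom. I sort the members as drawn. The ethyl member has a two-carbon chain on C4. The other three have a benzene ring on C4. In the 3-fluorophenyl and 3-cyanophenyl members, one ring carbon stands between the carbon bound to C4 and the carbon that bears the fluorine or the cyano group. The 2-chlorophenyl member has its chlorine on the ring carbon right next to the carbon bound to C4. That gives three kinds of member.

How high is the barrier in each member? What else changes from member to member along with it? I leave both questions open until the energies stand.

Unless the sentence names something else, read every energy as electronic energy at ωB97M-V/def2-TZVP on geometries from B3LYP-D3(BJ)/def2-SVP in the gas phase and every barrier as measured from the separated molecules.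

I start with the chain and one of the benzene rings. The barrier in electronic energy above the separated molecules at ωB97M-V/def2-TZVP//B3LYP-D3(BJ)/def2-SVP in the gas phase for the ethyl member, 15.1 kcal/mol, and that for the 3-fluorophenyl member, 15.9 kcal/mol, are about the same. Now the two remaining members. The barrier in electronic energy above the separated molecules at ωB97M-V/def2-TZVP//B3LYP-D3(BJ)/def2-SVP in the gas phase for the 3-cyanophenyl member, 15.0 kcal/mol, is lower than that for the 2-chlorophenyl member, 16.2 kcal/mol. Across the four I note a range of 1.2 kcal/mol between the lowest and the highest value of the barrier in electronic energy above the separated molecules at ωB97M-V/def2-TZVP//B3LYP-D3(BJ)/def2-SVP in the gas phase in the series. Beside it I put a range of 1.7 kcal/mol between the lowest and the highest value of the barrier in electronic energy above the separated molecules at B3LYP-D3(BJ)/def2-SVP in the gas phase in the series.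

Now one other quantity at a time. The reaction energy comes next. All four reactions build the same ring from the same partner, and only the group on C4 differs.

In rising order of the reaction energy in electronic energy between the separate, relaxed molecules of the two sides at ωB97M-V/def2-TZVP//B3LYP-D3(BJ)/def2-SVP in the gas phase: the 3-cyanophenyl member, -90.8 kcal/mol; the 3-fluorophenyl member, -89.6 kcal/mol; the ethyl member, -87.8 kcal/mol, and the 2-chlorophenyl member, -87.5 kcal/mol, about the same.

Next I go to the saddle point. Two bonds are forming there, and each has a distance. I take O9-C7 now, the new bond that does not touch C4.

In rising order of the length of O9-C7 at the transition state: the 2-chlorophenyl member, 2.37 Å, and the 3-fluorophenyl member, 2.37 Å, and the 3-cyanophenyl member, 2.38 Å, about the same; the ethyl member, 2.44 Å.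

Then C4-C6, the new bond on the very atom that carries the group. I read C4-C6 measuring 2.19 Å at the transition state of the ethyl member and C4-C6 measuring 2.22 Å at the transition state of the 2-chlorophenyl member. The remaining pair gives C4-C6 measuring 2.25 Å at the transition state of the 3-fluorophenyl member and C4-C6 measuring 2.25 Å at the transition state of the 3-cyanophenyl member.

Distances are one measure. How far has each bond come in its order? The bond orders are of Wiberg's kind, in the IAO basis, at B3LYP-D3(BJ)/def2-SVP. The transition state is early in all four members. I go through the members in turn, starting with the chain: C4-C6 stands at 22% of its change in bond order at the transition state of the ethyl member, and O9-C7 stands at 16% of its change in bond order. I turn to the fluorine case, where C4-C6 stands at 21% of its change in bond order at the transition state of the 3-fluorophenyl member, and O9-C7 stands at 16% of its change in bond order. The cyano case is next: C4-C6 stands at 21% of its change in bond order at the transition state of the 3-cyanophenyl member, and O9-C7 stands at 16% of its change in bond order. That leaves the member with its chlorine next to the carbon bound to C4: C4-C6 stands at 22% of its change in bond order at the transition state of the 2-chlorophenyl member, and O9-C7 stands at 17% of its change in bond order.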